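In `[CH2-:7][N+:5]#[C:1]CC` the carbon C1 bears an ethyl group and is joined by a triple bond to the positively charged N5, which in turn carries the methylene end C7 with its formal negative charge. In `C[C:8]1=[CH:9]C1` the double bond C8-C9 lies inside a three-membered ring; C8 bears a methyl group, C9 a hydrogen. The step is `CC[C:1]#[N+:5][CH2-:7].C[C:8]1=[CH:9]C1>>CC[C:1]1=[N:5][CH2:7][C@H:9]2C[C@@:8]12C`. C1-C8 forms and C7-C9 forms, while C8-C9 drops to a single bond and C1-N5 drops from a triple to a double bond. The product `CC[C:1]1=[N:5][CH2:7][C@H:9]2C[C@@:8]12C` is drawn as a five-membered cyclic imine that shares the atoms C8 and C9 with a cyclopropane.

The forecaster pictured both new bonds closing in one stage across the ring double bond. It reasoned that the ylide is a high-lying and very reactive partner. It thought that the bent double bond of the small ring should already be deformed toward the geometry needed at the saddle point. The methyl and ethyl groups were expected to add next to nothing to the climb. For the reaction energy the forecaster argued that two pi bonds and a formal charge separation would be traded for two sigma bonds, leaving a carbon-nitrogen double bond, and that the ring double bond should be relieved while the three-membered ring stays.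

The convention comes before any number: unless something else is named, an energy here is an electronic energy at ωB97M-V/def2-TZVP on geometries from B3LYP-D3(BJ)/def2-SVP in the gas phase, and a barrier is counted from the separated molecules. For the saddle point the calculation gives a barrier of 3.5 kcal/mol in electronic energy above the separated molecules at ωB97M-V/def2-TZVP//B3LYP-D3(BJ)/def2-SVP in the gas phase. The blind forecast of 5.0 kcal/mol for the barrier in electronic energy above the separated molecules at ωB97M-V/def2-TZVP//B3LYP-D3(BJ)/def2-SVP in the gas phase lies 1.5 kcal/mol over the calculated value and counts as a hit. On the energy released, the blind forecast of -82.0 kcal/mol for the reaction energy in electronic energy between the separate, relaxed molecules of the two sides at ωB97M-V/def2-TZVP//B3LYP-D3(BJ)/def2-SVP in the gas phase lies 20.7 kcal/mol over the calculated value.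

The same saddle point carries other numbers once the kind of energy is changed. With vibrations included, going from electronic energy to electronic energy with zero-point energy at B3LYP-D3(BJ)/def2-SVP in the gas phase moves the barrier, counted from the separated molecules, by 0.9 kcal/mol, which counts as about the same. As for the enthalpy, going from electronic energy to enthalpy at B3LYP-D3(BJ)/def2-SVP in the gas phase moves the barrier, counted from the separated molecules, by 0.5 kcal/mol, which counts as about the same. Then comes the free energy, where going from electronic energy to free energy (harmonic, 1 atm) at B3LYP-D3(BJ)/def2-SVP in the gas phase raises the barrier, counted from the separated molecules, by 12.7 kcal/mol. In the treatment of low modes after Grimme, the entropy of each vibration lies between that of a harmonic oscillator and that of a free rotor, the closer to the rotor the softer the vibration, while zero-point energy and enthalpy stay harmonic. With it the computed value is a barrier of 16.8 kcal/mol in free energy (low modes after Grimme, 1 atm) above the separated molecules at ωB97M-V/def2-TZVP//B3LYP-D3(BJ)/def2-SVP in the gas phase. Changing the standard state as well leaves a barrier of 14.9 kcal/mol in free energy (low modes after Grimme, 1 M) above the separated molecules at ωB97M-V/def2-TZVP//B3LYP-D3(BJ)/def2-SVP in the gas phase.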